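What does this step cost in energy, and which bonds move when: `C[Si:3](C)(c1ccco1)[CH2:4][C:2]#[N:8]>>C[Si:3](C)(c1ccco1)[N:8]=[C:2]=[CH2:4]`?

Start with what the drawing shows. Si3 carries two methyl groups and a furan ring, joined through the ring carbon next to the oxygen. Its fourth partner on the left is C4, a methylene carbon. C4 is bonded to C2, and C2 is the carbon of the cyano group, with N8 at the other end of the triple bond. On the right, Si3 sits on N8, and the chain C4, C2, N8 carries two double bonds. So Si3-N8 forms and Si3-C4 breaks, C4-C2 gains double-bond character, and C2-N8 is drawn double in place of triple. The step drawn here, read from left to right, is a 1,3 shift of silicon from carbon to nitrogen in alpha-silyl nitriles.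

What would one expect from these structures? The forecaster reasoned that silicon would readily accept a fifth partner. The forecaster pictured Si3 bridging C4 and N8 in one concerted stage with a single transition state. It expected Si3-N8 to develop earlier, with Si3-C4 breaking only once silicon had engaged the nitrogen. The forecaster judged the right-hand side to be less stable than the nitrile, and it expected a late transition state with the new silicon-nitrogen bond fairly well formed. The forecaster argued that disrupting the carbon-nitrogen triple bond would cost energy, and it thought that the ease of a fifth bond at silicon should keep the barrier below that of a radical or ionic dissociation.

Now we turn to the calculation. What follows is electronic energy at B3LYP-D3(BJ)/def2-SVP in the gas phase, with each barrier counted from the minimum at the reactant end of the path, wherever nothing else is named. The bond orders are of Wiberg's kind, in the IAO basis and the charges are IAO charges.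

Where does the transition state lie? The transition state lies at 42% of the stretch of the path in which the bonds change. The two bonds to watch at that point are Si3-N8 and Si3-C4: at 42% of the stretch of the path in which the bonds change, the electronic energy at B3LYP-D3(BJ)/def2-SVP in the gas phase is 54.1 kcal/mol above the minimum at the reactant end of the path, with Si3-N8 at 2.29 Å (bond order 0.21), Si3-C4 at 2.43 Å (0.23). As for position, the blind forecast that the transition state would be late does not hold: the two forming and breaking bonds have made 49% of their change in bond order at the transition state, on average: by that measure (under 40% early, over 60% late) it is central; where it lies on the way, in per cent of the stretch, is another measure.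

How high is the climb to this saddle point? The climb comes out as a barrier that comes to 51.8 kcal/mol in electronic energy above the minimum at the reactant end of the path at ωB97M-V/def2-TZVP//B3LYP-D3(BJ)/def2-SVP in the gas phase. Beside it stands a barrier that comes to 54.1 kcal/mol in electronic energy above the minimum at the reactant end of the path at B3LYP-D3(BJ)/def2-SVP in the gas phase. The blind forecast of 32.0 kcal/mol for the barrier in electronic energy above the minimum at the reactant end of the path at B3LYP-D3(BJ)/def2-SVP in the gas phase came out 22.1 kcal/mol too low.

Do Si3-N8 and Si3-C4 change together or one after the other? Si3-C4 has made half of its change by 32% of the stretch of the path in which the bonds change. Si3-N8 has made half of its change by 55% of that stretch. At the transition state, Si3-N8 is less advanced than Si3-C4. The sequence: the blind forecast that Si3-N8 would change before Si3-C4 along the path does not hold: along the path Si3-N8 lags behind Si3-C4. The forecast that the path would run in one stage holds: along the path the bonds change in one stage.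

Now look at Si3, with its distances to N8 and C4: at 100% of the stretch of the path in which the bonds change, the electronic energy at B3LYP-D3(BJ)/def2-SVP in the gas phase is 16.5 kcal/mol above the minimum at the reactant end of the path, with Si3-N8 at 1.81 Å (bond order 0.71), Si3-C4 at 3.38 Å (0.03). At 100% of that stretch the path is not yet at its end: the energy there lies 8.5 kcal/mol above the minimum at the product end of the path. The step comes with an 8.0 kcal/mol reaction energy in electronic energy between the minima at the two ends of the path at B3LYP-D3(BJ)/def2-SVP in the gas phase.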